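`O=[c:2]1[o:3][n:5][c:8](-[c:6]2ccccn2)[o:4]1>>O=[C:2]=[O:3].c1cc[c:6]([N:5]=[C:8]=[O:4])nc1`

`O=[c:2]1[o:3][n:5][c:8](-[c:6]2c(F)c(F)c(F)c(F)c2F)[o:4]1>>O=[C:2]=[O:3].Fc1c(F)c(F)[c:6]([N:5]=[C:8]=[O:4])c(F)c1F`

The two reactions shown share their class: either one, taken from left to right as drawn, is a loss of carbon dioxide from a dioxazolone to an isocyanate (the Lossen type).

The single change between the two structures is the group on C8: a 2-pyridyl ring in the 2-pyridyl member, a pentafluorophenyl ring in the pentafluorophenyl member. On the left-hand side of each reaction stands one molecule, a five-membered ring of the atoms C2, O3, N5, C8 and O4, with an exocyclic oxygen on C2. On the right-hand side stand two molecules. One is carbon dioxide, built from C2, O3 and the exocyclic oxygen. The other is the isocyanate, the chain C6, N5, C8, O4. Both reactions change the same bonds. The new bond is C6-N5. C6-C8, N5-O3 and C2-O4 are gone, so the five-membered ring is open on the right-hand side. C8-O4 rises to a double bond, and O3-C2 rises to a double bond. The changed group is attached through its ring carbon C6, itself an atom whose bonds change: on the left-hand side C6 is bonded to C8, on the right-hand side to N5. The rest of the group lies further off. In the 2-pyridyl member the ring nitrogen is bonded directly to C6; in the pentafluorophenyl member all five ring carbons other than C6 carry fluorine.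

The level B3LYP-D3(BJ)/def2-SVP and the gas phase are common to the four reaction energies; a reaction energy is, for both members, the difference between the separate, relaxed molecules of the two sides, left-hand side subtracted from right-hand side; the four numbers rest on the structures optimised at B3LYP-D3(BJ)/def2-SVP, on which the harmonic frequencies are computed at the same level; reaction energies are ranked with their signs, the more negative being the lower, and not ranked at 1.0 kcal/mol or less apart; free energy is meant at 298.15 K, with each molecule as an ideal gas at 1 atm; two product molecules have more free motion than the one reactant had, and only the free energy counts that gain of entropy. For the reaction energy in electronic energy the calculation returns -47.1 kcal/mol for the 2-pyridyl member and -45.7 kcal/mol for the pentafluorophenyl member, so that the 2-pyridyl member lies 1.4 kcal/mol lower. In free energy the reaction energy of the 2-pyridyl member is -60.8 kcal/mol and that of the pentafluorophenyl member -59.5 kcal/mol: a difference of 1.3 kcal/mol, and the 2-pyridyl member lies lower. The difference, the pentafluorophenyl member's reaction energy less the 2-pyridyl member's, is what a formal exchange would cost or give: the pentafluorophenyl member's reaction forwards together with the 2-pyridyl member's backwards. From electronic energy to free energy, -13.7 kcal/mol is the shift of the 2-pyridyl member's reaction energy and -13.8 kcal/mol that of the pentafluorophenyl member's; with its sign, the difference is +1.4 kcal/mol before and +1.3 kcal/mol after the change, 0.1 kcal/mol apart. In this class, where 269 pairs of 190 reactions are counted, the median shift of a reaction energy is 14.1 kcal/mol in size, the median change of a difference 0.3 kcal/mol; eight in ten differences change by 0.6 kcal/mol or less; a lower member can be named in electronic energy in 104 pairs: in free energy the same member is lower in 93, the other in none, and the call is too close in 11; that count includes this pair. Looking ahead to the next pair of this class, take the difference in free energy to be its value in electronic energy: within 0.6 kcal/mol of that value eight times out of ten; in 93 of the 104 ranked pairs the lower member stays the same; for a single reaction energy the median shift is 14.1 kcal/mol, two times the difference's 0.3 kcal/mol or more; whether the harmonic treatment is right in itself, these counts do not say. Held against that rule, this pair's difference changes by 0.1 kcal/mol, within the rule's 0.6 kcal/mol; the 2-pyridyl member stays the lower member, in electronic energy and in free energy.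

How often such an estimate holds was counted on some computed cases of the class; for further cases it may hold less often.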